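Student: Which bonds change in this step, and what does the calculation give for its barrier?

Tutor: Read the groups at the reacting atoms off the drawing: `[CH2:6]=[NH+:1][CH2-:4].CN(C)[CH:5]=[CH2:2]>>CN(C)[C@@H:5]1[CH2:4][NH:1][CH2:6][CH2:2]1`. The step drawn here, read from left to right, is a 1,3-dipolar cycloaddition of an azomethine ylide to an alkene. In `[CH2:6]=[NH+:1][CH2-:4]`, the central N1 bears one hydrogen and a positive charge; it is double-bonded to the methylene carbon C6 and single-bonded to C4, a methylene carbon with a negative charge. In `[CH2:2]=[CH:5]N(C)C`, the double bond joins C2, an unsubstituted methylene end, to C5, which bears one hydrogen and the dimethylamino group. Two bonds form: C6-C2 and C4-C5. C6-N1 drops to a single bond, and C2-C5 drops to a single bond. The product `CN(C)[C@H:5]1[CH2:2][CH2:6][NH:1][CH2:4]1` holds a new five-membered ring, with neutral N1 carrying its hydrogen and C5 carrying the dimethylamino group.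

On geometries from B3LYP-D3(BJ)/def2-SVP throughout: electronic energies in the gas phase, with barriers from the separated molecules. Between B3LYP/def2-SVP and B3LYP-D3(BJ)/def2-SVP this step's barrier moves by -7.3 kcal/mol: from 11.5 kcal/mol to 4.2 kcal/mol. In its class the 170 steps computed alike have a median move of -9.2 kcal/mol; eight of ten of those steps lie between -10.6 kcal/mol and -7.5 kcal/mol: this step lies over the upper end of that span. The B3LYP-D3(BJ)/def2-SVP barrier of a next step computed alike is estimated from its B3LYP/def2-SVP barrier by adding the class's median, and 1.7 kcal/mol is the allowance: in the class itself that held for eight of ten or more of the steps. With no median added, this step's two barriers, 11.5 kcal/mol and 4.2 kcal/mol, are 7.3 kcal/mol apart; with the median added the sum reads 2.3 kcal/mol and misses by 1.9 kcal/mol: outside the allowance. The 170 steps counted include this step.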